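`C/[CH:6]=[CH:1]/[CH:3]=[CH2:9].CC(C)C(=O)[CH:5]=[CH2:2]`

I begin with the ring. At the saddle point six reacting atoms form it, C9, C3, C1, C6, C2 and C5, and the step is `C/[CH:6]=[CH:1]/[CH:3]=[CH2:9].CC(C)C(=O)[CH:5]=[CH2:2]>>CC(C)C(=O)[C@H:5]1[CH2:9][CH:3]=[CH:1][C@H:6](C)[CH2:2]1`.

The step drawn here, read from left to right, is a Diels-Alder reaction.

I read the labels with care. C9 is the methylene end of the chain of four carbons, and C6 at the other end carries the methyl group. C5 bears the carbonyl group, and C2 is the methylene end of its double bond. Two bonds form: C9-C5 and C6-C2. C3-C1 rises to a double bond. C9-C3 drops to a single bond. C1-C6 drops to a single bond. C5-C2 drops to a single bond.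

The saddle point is exo. It is also s-cis: the oxygen of the carbonyl group on C5 is on the same side of its bond to C5 as the double bond C5-C2.

I settle where the structures come from. The saddle point and the minima on both sides were optimised at B3LYP-D3(BJ)/def2-SVP. Every other level here is a single point on those structures.

Now the open questions. How high is the barrier? What does the reaction energy come to? How far do these numbers differ from level to level?

Unless something else is named, an energy here is an electronic energy at B3LYP-D3(BJ)/def2-SVP in the gas phase and a barrier is counted from the separated molecules.

I start at the level of the structures themselves. The calculation gives a 9.9 kcal/mol barrier at B3LYP-D3(BJ)/def2-SVP in the gas phase, in electronic energy, above the separated molecules. For the whole reaction I note a -43.1 kcal/mol reaction energy at B3LYP-D3(BJ)/def2-SVP in the gas phase, in electronic energy, between the separate, relaxed molecules of the two sides.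

I keep the structures and turn to the single points. B3LYP/6-31G(d) comes next. Its single point on the saddle point yields a 19.6 kcal/mol barrier at B3LYP/6-31G(d)//B3LYP-D3(BJ)/def2-SVP in the gas phase, in electronic energy, above the separated molecules. On the minima I get a -34.2 kcal/mol reaction energy at B3LYP/6-31G(d)//B3LYP-D3(BJ)/def2-SVP in the gas phase, in electronic energy, between the separate, relaxed molecules of the two sides. I write down the shift. Set against B3LYP-D3(BJ)/def2-SVP, B3LYP/6-31G(d)//B3LYP-D3(BJ)/def2-SVP raises the barrier, counted from the separated molecules, by 9.7 kcal/mol; both barriers are in electronic energy in the gas phase.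

One level remains, ωB97X-D/6-311+G(d,p). I go through the same structures in the same order. The saddle point now comes out with a 15.6 kcal/mol barrier at ωB97X-D/6-311+G(d,p)//B3LYP-D3(BJ)/def2-SVP in the gas phase, in electronic energy, above the separated molecules. The minima give a -46.5 kcal/mol reaction energy at ωB97X-D/6-311+G(d,p)//B3LYP-D3(BJ)/def2-SVP in the gas phase, in electronic energy, between the separate, relaxed molecules of the two sides. I write down this shift too. Set against B3LYP-D3(BJ)/def2-SVP, ωB97X-D/6-311+G(d,p)//B3LYP-D3(BJ)/def2-SVP raises the barrier, counted from the separated molecules, by 5.7 kcal/mol; both barriers are in electronic energy in the gas phase.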